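`O=Cc1ccc([C:6]#[N+:1][S-:2])cc1.CO[CH:3]=[CH2:7]>>CO[C@@H:3]1[S:2][N:1]=[C:6](c2ccc(C=O)cc2)[CH2:7]1`

`O=Cc1ccc([C:6]#[N+:1][S-:2])cc1.C[CH:3]=[CH2:7]>>C[C@H:3]1[S:2][N:1]=[C:6](c2ccc(C=O)cc2)[CH2:7]1`

The pair shown is made of two reactions of a single class: from left to right as drawn, a 1,3-dipolar cycloaddition of a nitrile sulfide to an alkene each time.

Same in both: the left-hand side holds one nitrile sulfide, a benzene ring with a formyl group on one carbon and, opposite it across the ring, the chain of C6, N1 and S2. C6 is the ring-bound end of that chain, triple-bonded to N1, with a formal plus charge on N1 and a formal minus charge on S2. Its partner is an alkene with a double bond between C3 and C7, and C7 is a bare methylene end. The right-hand side of each reaction is one molecule with a five-membered ring and no formal charges. Around that ring run C3, S2, N1, C6 and C7. Two bonds form, in both reactions: C6-C7 and S2-C3. No bond between the labelled atoms breaks outright. C7-C3 drops to a single bond. C6-N1 is drawn triple on the left-hand side and double on the right-hand side. The one group that is changed sits directly on an atom whose bonds change: C3. In the methoxy member, C3 carries a methoxy group, joined through its oxygen; in the methyl member, C3 carries a methyl group. On the left-hand side that group stands on C3 as an alkene carbon; on the right-hand side it stands on C3 as a ring carbon, bonded to S2.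

Reactants and products keep their gas-phase structures, and the solvent model is applied to these in a single-point calculation; reaction energies are ranked with their signs, the more negative being the lower, and not ranked at 1.0 kcal/mol or less apart; the level B3LYP-D3(BJ)/def2-SVP and electronic energy are common to the four reaction energies; either member's reaction energy is a difference between the separate, relaxed molecules of the two sides: right-hand side less left-hand side.

For the reaction energy in the gas phase the calculation returns -43.4 kcal/mol for the methoxy member and -46.1 kcal/mol for the methyl member; the difference comes to 2.7 kcal/mol, and the lower value belongs to the methyl member.

The reaction energies in a conductor-like polarizable continuum model of acetonitrile are -42.4 kcal/mol (the methoxy member) and -45.4 kcal/mol (the methyl member); the methyl member's reaction energy is the lower of the two, by 3.0 kcal/mol.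

The difference, the methyl member's reaction energy less the methoxy member's, is itself a reaction energy: that of a formal exchange, the methyl member's reaction run forwards and the methoxy member's run backwards.

From the gas phase to the conductor-like model of acetonitrile, +1.0 kcal/mol is the shift of the methoxy member's reaction energy and +0.7 kcal/mol that of the methyl member's; the difference between the two changes by 0.3 kcal/mol, from -2.7 kcal/mol to -3.0 kcal/mol.

From 621 reactions of this class 1,131 pairs were formed and counted: the median shift of a reaction energy is 2.7 kcal/mol in size, the median change of a difference 0.8 kcal/mol; eight in ten differences change by 1.6 kcal/mol or less; ranking is possible in the gas phase for 879 pairs: in the conductor-like model of acetonitrile the ranking comes out the same in 811, opposite in 2, too close to call in 66; this pair was itself counted.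

For a pair of the class that was not counted, the difference in the conductor-like model of acetonitrile can be put equal to the one in the gas phase, a rule that is off by 1.6 kcal/mol or less eight times out of ten; the lower member stays the lower in 811 of 879 pairs that can be ranked; one reaction energy alone shifts by 2.7 kcal/mol in the median, at least double the 0.8 kcal/mol of a difference; agreement between the two settings is counted; the accuracy of the continuum model is a separate matter.

The rule, applied to this pair, misses by 0.3 kcal/mol, within the 1.6 kcal/mol allowed; in the gas phase as in the conductor-like model of acetonitrile, the lower reaction energy belongs to the methyl member.

How often such an estimate holds was counted on some computed cases of the class; for further cases it may hold less often.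

With the geometries unchanged, a better level, ωB97M-V/def2-TZVP, gives gas-phase reaction energies of -51.8 kcal/mol for the methoxy member and -54.0 kcal/mol for the methyl member.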